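Start with what sits on the reacting atoms. In one partner, `C/[N+:1]([O-:3])=[CH:2]/C#N`, C2 carries a cyano group and a hydrogen, while N1 carries a methyl group, a positive charge and O3, which bears the negative charge. In the other partner, `CS(=O)(=O)/[N:7]=[CH:6]/C`, C6 carries a methyl group and a hydrogen, and N7 carries a methylsulfonyl group. The reaction as drawn is `C/[N+:1]([O-:3])=[CH:2]/C#N.CS(=O)(=O)/[N:7]=[CH:6]/C>>CS(=O)(=O)[N:7]1[O:3][N:1](C)[C@H:2](C#N)[C@H:6]1C`. As drawn, from left to right, this step is a 1,3-dipolar cycloaddition of a nitrone to an imine. This way round is one of two ways in which these two partners could add; calculation alone does not settle which way such partners take in an experiment. The carbon end of the nitrone, C2, meets the imine carbon, C6, and the new bond C2-C6 forms. The nitrone oxygen, O3, meets the imine nitrogen, N7, and the new bond O3-N7 forms. C2-N1 drops to a single bond, and C6-N7 drops to a single bond. At the saddle point the five reacting atoms form a ring, in the exo arrangement. The product is a neutral ring of five atoms with O3 between N1 and N7, and the formal charges on N1 and O3 are gone. C2 and C6 are now neighbouring stereocentres, bearing the cyano group and the methyl group. Barriers from the separated molecules, in electronic energy, in the gas phase, on geometries optimised at B3LYP-D3(BJ)/def2-SVP. 27.5 kcal/mol at M06-2X/def2-TZVP, 25.4 kcal/mol at ωB97M-V/def2-TZVP: this step's barrier moves by -2.1 kcal/mol between the two. In its class 65 steps are computed alike, median move -0.7 kcal/mol; eight of ten are found in the span from -1.1 kcal/mol to -0.3 kcal/mol: this step lies under the lower end of that span. For a next step of this class computed alike, add the class's median to its barrier at M06-2X/def2-TZVP and allow 0.4 kcal/mol either way for the barrier at ωB97M-V/def2-TZVP: no fewer than eight of ten counted steps lay within the allowance. Left as it stands, this step's 27.5 kcal/mol at M06-2X/def2-TZVP lies 2.1 kcal/mol from its barrier at ωB97M-V/def2-TZVP; the class's median added gives a sum of 26.8 kcal/mol, 1.4 kcal/mol away: outside the allowance. None of the 65 steps counted is this step.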